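Let us begin at the board with what the forecaster had in front of it: it could see the structures, the bonds that change, the level and the medium, and it could see no number from the calculation. We write the step out as it saw it: `C1CC(CCN1c1nnc(-[c:3]2n(n[cH:5][cH:8]2)C)c(c1C)C)NC(=O)NC1CCCCCC1.F[C:9](F)F>>C1(CCN(c2c(c(c(nn2)[C:3]2[C@H:8]([C:9](F)(F)F)[CH:5]=NN2C)C)C)CC1)NC(NC1CCCCCC1)=O`

As drawn, the step is an addition of a small carbon radical to a ring carbon of a five-membered aromatic ring.

Let us read the drawing together. In the reactant, C8 carries one hydrogen and is bonded to C3 and C5. The trifluoromethyl radical brings C9, and the bond that forms is C8-C9. In the product, C8 is bonded to C3, C5 and C9, C5 is doubly bonded to nitrogen, and the unpaired electron is drawn on C3.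

Now we follow the forecaster's reasoning. The forecaster reasoned that the strong new carbon-carbon bond should outweigh the lost ring stabilisation. The forecaster argued that the pyridazine ring and the lone pair of the methylated nitrogen would stabilise the unpaired electron on C3. The forecaster judged that C8 would be the most nucleophilic carbon of the pyrazole ring, and that a strongly electrophilic radical would be well matched to it. The forecaster expected polar charge transfer to lower the barrier further. The forecaster assumed that long-range attraction between the radical and the large substrate would offset part of the intrinsic cost. The forecaster concluded that so reactive a radical should add exothermically through an early transition state. The forecaster expected the forming C8-C9 bond to be long at that transition state, with only a slight change at C8.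

Now we turn to the calculation. Behind both geometries and energies stands a neural network potential named OrbMol v2. For everything that comes next, energies are gas-phase electronic energy, measured from the separate molecules.

We ask how high the step stands, and the calculation arrives at a barrier that comes to 3.4 kcal/mol. The blind forecast of 2.5 kcal/mol for the barrier lies 0.9 kcal/mol under the calculated value. The path began from a single starting conformer.

For the step as a whole, we write down a reaction energy of -20.9 kcal/mol between the separated, relaxed molecules of both sides.

Let us put the geometry on the board, beginning with the two ring bonds at C8. The reactant has C3-C8 measuring 1.38 Å in the path's first minimum and C8-C5 at 1.40 Å at the path's start. At the saddle point we read C3-C8 at 1.42 Å at the saddle point and C8-C5 at 1.43 Å at the saddle. The product has C3-C8 of length 1.50 Å at the end of the path and C8-C5 at 1.50 Å in the path's last minimum.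

That leaves the new bond, where the product has C8-C9 measuring 1.53 Å at the product end. The saddle point has a C8-C9 separation of 2.13 Å at the saddle point. The guess of 2.35 Å for C8-C9 is 0.22 Å longer than the calculated value. The potential was fitted to ωB97M-V in def2-TZVPD. A correction fitted to DFT on steps of this kind raised the energy of the separated reactants by four tenths of a kcal/mol.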